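Which groups sit on the reacting atoms? The step is drawn as `C1C[C:9](=[O+:8][O-:7])C1.FC(F)C[OH:1]>>FC(F)C[O:1][C:9]1([O:8][OH:7])CCC1`. As drawn, from left to right, this step is an addition of the O-H bond of a single water or alcohol molecule across a carbonyl oxide, computed in the gas phase.

What is the carbonyl oxide here? The molecule `[O-:7][O+:8]=[C:9]1CCC1` holds a ring of four carbons. C9 is one of them, and its two ring neighbours are methylene groups. C9 carries a double bond to O8. O8 bears the formal positive charge and is joined to O7, a terminal oxygen with the formal negative charge.

What is the alcohol? The molecule `[OH:1]CC(F)F` has O1 between H1 and a methylene carbon, and that methylene carbon is joined to a carbon bearing two fluorines and one hydrogen.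

What stands on the product side? There is one molecule, `[OH:7][O:8][C:9]1([O:1]CC(F)F)CCC1`, and it has no formal charge. Its C9 carries the ring, O1 and O8, and from O8 a chain runs through O7 to H1.

Which bonds change between the two sides? C9-O1 is a new bond, and O7-H1 is a new bond. O1-H1 breaks, with H1 passing from O1 to O7. C9-O8 drops to a single bond.

Electronic energies in the gas phase are used throughout; one set of geometries, optimised at B3LYP-D3(BJ)/def2-SVP, serves both levels; by reaction energy is meant the difference between the separate, relaxed molecules of the two sides. At M06-2X/def2-TZVP this step's reaction energy is -51.3 kcal/mol; at ωB97M-V/def2-TZVP it is -50.2 kcal/mol; that is a shift of +1.1 kcal/mol. Over 124 counted steps of this class, the shift has a median of +1.6 kcal/mol, eight of ten from +0.6 kcal/mol to +2.2 kcal/mol; this step, one of those counted, lies inside that span. As to a further step of the class, the reaction energy at ωB97M-V/def2-TZVP is estimated as the one at M06-2X/def2-TZVP plus 1.6 kcal/mol; 1.0 kcal/mol is the margin (how far that span reaches from its median); what the margin covers is the shift's spread among the counted steps, not the error of either level; 1.0 kcal/mol of margin on a median of 1.6 kcal/mol is more than half: what carries to a further step is the direction of the shift more than its size. For this step the rule yields -51.3 kcal/mol plus 1.6 kcal/mol, that is -49.7 kcal/mol; the value computed at ωB97M-V/def2-TZVP is -50.2 kcal/mol, 0.5 kcal/mol away, inside the margin; if the 1.6 kcal/mol is left out, the gap comes to 1.1 kcal/mol.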